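Begin with the groups that sit next to the metal, and keep the whole step in view as you read them: `[CuH:4]<-1(<-[CH:3](=[CH2:1]1)CN([C@@H](CN1CC1)C(=O)N)CC=C)<-[C]1N(c2c(C)cc(cc2C)C)C=CN1c1c(cc(C)cc1C)C>>[Cu:4](<-[C]1N(c2c(cc(cc2C)C)C)C=CN1c1c(cc(cc1C)C)C)[CH2:1][CH2:3]CN([C@H](C(=O)N)CN1CC1)CC=C`. An arrow marks a ligand atom that lends electrons to the metal, and neighbouring carbons with arrows are held side-on as one unit. In the starting complex Cu4 carries a dimesityl imidazolylidene carbene. What else does the metal hold? You find H4 bonded directly to Cu4, and you find the alkene C3-C1, a terminal alkene whose C1 carries two hydrogens and whose C3 carries the rest of the molecule. Follow that rest only as far as its groups: a tertiary amine bears an allyl group, and a stereocentre carries a primary amide and a saturated nitrogen ring. None of these groups is bonded to Cu4 in the drawing.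

Which atoms move? In the drawing C3-H4 forms while Cu4-H4 and Cu4-C3 break. Now read the product half of the drawing. There Cu4 holds the carbene and C1, the link to C1 is an ordinary single bond, C3 carries the former H4, and C3-C1 is a single bond as well. The step is an insertion of an alkene into a copper-hydrogen bond that leaves copper on the end carbon.

Does the drawing settle which carbon takes H4? The drawing set the direction of addition, the calculation did not find it, and the direction with Cu4 on C3 is not covered here. Was the rest of the chain tested as a partner for H4? Whether the hydride would take another group of the molecule first was not examined. This is a single step of the cycle, from a complex taken as already formed. What about the electrons? The complex was taken as a singlet at all three points. Both geometries and energies were produced by a neural network potential, OrbMol v2; the potential was trained to reproduce ωB97M-V/def2-TZVPD, and geometries and energies carry a correction from a small network, which learned at that level from related steps but from none that leave copper on the end carbon.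

Now take the shape, bond by bond. What happens to the bond that H4 leaves? Cu4-H4 goes from 1.58 Å at the start to 1.62 Å in the transition state. And the bond that H4 enters? C3-H4 stands at 1.60 Å at the saddle. What of the carbon skeleton and its tie to the metal? Cu4-C3 is 2.03 Å both at the start and at the saddle point, and C3-C1 passes from 1.38 Å at the start to 1.44 Å at the saddle point. What can you say of the end? No bond lengths are given for the end, as too few were checked.

Turn last to the energies. Counting starts at the first minimum, in gas-phase electronic energy. The path from the start crosses a saddle point 14.6 kcal/mol above the start. The path was traced from a single starting conformer. The end lies 20.9 kcal/mol below the start, and the barrier from there stands at 35.5 kcal/mol for the reverse step. Zero-point energy is left out of the electronic energies, while a hydrogen moves in this step.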